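`C[C@:2]1(c2ccccc2)[CH2:7][CH:5]=[N:4]1>>C/[C:2](c1ccccc1)=[N:4]/[CH:5]=[CH2:7]`

`C[C@@:2]1(C#N)[CH2:7][CH:5]=[N:4]1>>C/[C:2](C#N)=[N:4]/[CH:5]=[CH2:7]`

Read from left to right, both reactions drawn here are of one class: each is a four-electron ring opening of a 1-azetine.

The phenyl member and the cyano member start from the same kind of ring and open it in the same way. Each starting molecule is an azetine: a four-membered ring of three carbons and one nitrogen, with a carbon-nitrogen double bond in the ring. Going round the ring, C2 is bonded to C7, C7 to C5, C5 to N4, and N4 back to C2. C7 is a methylene carbon, and C5 carries one hydrogen and the double bond to N4. C2 has no hydrogen: it carries a methyl group and one other group. In both members C7-C2 breaks. C7-C5 rises to a double bond, N4-C2 rises to a double bond, and C5-N4 drops to a single bond. The one group that is changed stands directly on C2, an atom of the bond that breaks: a phenyl ring in the phenyl member, a cyano group in the cyano member. Each product is an open chain, with the C7-C5 double bond at one end, joined through N4 to C2, which keeps its methyl group and its phenyl ring or cyano group.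

The geometries come from the gas phase for both media; both members' barriers are counted from the reactant at its lowest located minimum; gaps of 1.0 kcal/mol or less are left uncalled; the kind of energy and the level stay the same throughout: electronic energy, at B3LYP-D3(BJ)/def2-SVP.

For the phenyl member the barrier in the gas phase is 32.9 kcal/mol, for the cyano member it is 31.6 kcal/mol: the two lie 1.3 kcal/mol apart, and the cyano member has the lower barrier.

In a conductor-like polarizable continuum model of toluene, the phenyl member has a barrier of 32.8 kcal/mol and the cyano member one of 31.7 kcal/mol; between the two lies a gap of 1.1 kcal/mol, the cyano member being the lower.

From the gas phase to the conductor-like model of toluene the phenyl member's barrier moves by -0.1 kcal/mol and the cyano member's by +0.1 kcal/mol; the gap, the cyano member's barrier less the phenyl member's, goes from -1.3 kcal/mol to -1.1 kcal/mol: a move of 0.2 kcal/mol.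

With 399 pairs of 336 reactions of this class counted, 0.2 kcal/mol is the median size of a barrier's move and 0.2 kcal/mol that of a gap's; eight of ten gaps move by 0.5 kcal/mol or less; where the gap is called in the gas phase, in 266 pairs, the order holds in the conductor-like model of toluene in 256, turns in none and is too close to call in 10; the count takes in this pair too.

Where a further pair of the class comes in, the gap in the conductor-like model of toluene is usually found within 0.5 kcal/mol of the gap in the gas phase; a barrier's own median move, 0.2 kcal/mol, does not exceed a gap's 0.2 kcal/mol; these numbers leave aside how near the continuum model comes to the truth.

With 0.2 kcal/mol, the move of this pair's gap lies within the allowance of 0.5 kcal/mol; and the order stands: the lower barrier is the cyano member's in the gas phase and in the conductor-like model of toluene.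

How often such an estimate holds was counted on some computed cases of the class; for further cases it may hold less often.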